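`C[C-:4]([CH:1]=[CH2:7])[N+:8](c1cccnc1)=[CH2:6]`

The two reactants differ in a single group, the one on N8: a 3-pyridyl group in `[CH2:7]=[CH:1][C-:4](C)[N+:8](=[CH2:6])c1cccnc1` and a (trimethylsilyl)methyl group in `[CH2:7]=[CH:1][C-:4](C)[N+:8](=[CH2:6])C[Si](C)(C)C`. The 3-pyridyl group is joined to N8 through a ring carbon, the (trimethylsilyl)methyl group through a methylene carbon that carries the silicon. Everything else is shared: a methyl group and a vinyl group on the formally negative C4, and a methylene end, C6, on the formally positive N8. For the 3-pyridyl member the step is drawn as `C[C-:4]([CH:1]=[CH2:7])[N+:8](c1cccnc1)=[CH2:6]>>C[C:4]1=[CH:1][CH2:7][CH2:6][N:8]1c1cccnc1`, and the (trimethylsilyl)methyl member changes the same bonds. C6-C7 forms. C4-C1 rises to a double bond, while N8-C6 and C1-C7 each drop to a single bond. The product carries a five-membered ring. N8 gains no new bond of its own, yet it is an end of N8-C6 and stands next to C6, one end of the new bond. The varied group therefore sits directly on an atom of a changing bond. What does this change do to the barrier? How far has the new bond come at the transition state, what charges sit on its two ends, and where does each reaction end?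

Unless something else is named, barriers are counted from the reactant at its lowest located minimum and given in electronic energy, in the gas phase, at ωB97M-V/def2-TZVP//B3LYP-D3(BJ)/def2-SVP. In the calculation, going from the (trimethylsilyl)methyl member to the 3-pyridyl member lowers the barrier in electronic energy above the reactant at its lowest located minimum at ωB97M-V/def2-TZVP//B3LYP-D3(BJ)/def2-SVP in the gas phase by 1.5 kcal/mol, from 11.3 kcal/mol to 9.8 kcal/mol.

By bond order is meant the Wiberg bond order in the IAO basis, by charge the IAO charge, at B3LYP-D3(BJ)/def2-SVP. For the position of the saddle point on the path, the transition state is early in both members. Turning to the new bond and to C6, the atom bonded to N8, the two members are about the same in the share of its change in bond order that C6-C7 has made and the charge on C6, all at the transition state. At the other end of the new bond the calculation places -0.34 e on C7 at the transition state of the 3-pyridyl member and -0.36 e on C7 at the transition state of the (trimethylsilyl)methyl member.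

The two products remain to be placed: the reaction energy in electronic energy between the reactant and the product, each at its lowest located minimum at ωB97M-V/def2-TZVP//B3LYP-D3(BJ)/def2-SVP in the gas phase for the 3-pyridyl member, -47.8 kcal/mol, is lower than that for the (trimethylsilyl)methyl member, -43.5 kcal/mol. Back at the barriers, the barrier in electronic energy above the reactant at its lowest located minimum at B3LYP-D3(BJ)/def2-SVP in the gas phase for the 3-pyridyl member, 11.1 kcal/mol, is lower than that for the (trimethylsilyl)methyl member, 12.9 kcal/mol.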